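`C/[CH:6]=[CH:7]\[CH:4]=[C:1](/C)O`

Which bonds have to be made, and which double bonds have to give way, at C1, C4, C6 and C7 in `C/[CH:6]=[CH:7]\[CH:4]=[C:1](/C)O>>C[C@H:6]1[C@@H:7]2[C@H:4]1[C@@:1]2(C)O`?

What changes in this step is this: two carbon-carbon bonds form and two carbon-carbon double bonds become single bonds; the class of this step holds steps that start from one molecule, taken from a public data set and computed anew, that share one pattern of such changes with it. Of a structure only the changing bonds, and which of them have an atom in common, decide on membership; 9 non-hydrogen atoms is the largest member's size.

Let us take it label by label, starting with what has to be made: the new bonds are C1-C7 and C4-C6. Each of them reaches across one atom, C1-C7 over C4 and C4-C6 over C7. The two double bonds of the reactant are the ones that give way: C1-C4 drops to a single bond, and C7-C6 drops to a single bond. Now look at the reactant itself, an open-chain dienol. Along its chain the four reacting carbons run C6, C7, C4, C1, with a methyl group at each end. C1 also carries the hydroxyl group, and C4, C7 and C6 carry one hydrogen each. At C6 the methyl group is drawn on the same side of the double bond as C4. At C1 the methyl group is drawn on the same side as C7, with the hydroxyl group opposite. The product is an isomer with two three-membered rings, one of C1, C4 and C7 and one of C4, C6 and C7, sharing the edge between C4 and C7. C1 now bears four single bonds, to its methyl group, its hydroxyl group and both ring neighbours.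

Counted from the minimum at the reactant end of the path: electronic energies, gas phase, geometries from B3LYP-D3(BJ)/def2-SVP throughout. From B3LYP-D3(BJ)/def2-SVP to ωB97M-V/def2-TZVP this step's barrier goes from 81.1 kcal/mol to 75.5 kcal/mol: by -5.6 kcal/mol. Eight of ten of the 53 steps of its class computed alike show a move between -5.1 kcal/mol and +2.6 kcal/mol, with a median of +0.1 kcal/mol: this step lies under the lower end of that span. The class's median move is small, +0.1 kcal/mol, so it is the allowance that counts; the barrier at ωB97M-V/def2-TZVP of a next step computed alike is estimated by its barrier at B3LYP-D3(BJ)/def2-SVP with the class's median added, give or take 5.2 kcal/mol: the sum lay that near in eight of ten or more of the steps counted. Left as it stands, this step's 81.1 kcal/mol at B3LYP-D3(BJ)/def2-SVP lies 5.6 kcal/mol from its barrier at ωB97M-V/def2-TZVP; once the median is added the distance is 5.7 kcal/mol (the sum: 81.2 kcal/mol): outside the allowance; on this step the median added makes the miss larger, not smaller. This step belongs to the 53 steps counted.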